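`[CH2:5]=[S+:8][O-:9].C/[CH:3]=[CH:6]\CO>>C[C@H:3]1[O:9][S:8][CH2:5][C@H:6]1CO`

`[CH2:5]=[S+:8][O-:9].C/[CH:3]=[CH:6]\c1cccnc1>>C[C@H:3]1[O:9][S:8][CH2:5][C@H:6]1c1cccnc1`

The pair shown is made of two reactions of a single class: each time, from left to right as drawn, a 1,3-dipolar cycloaddition of a sulfine (a thiocarbonyl oxide) to an alkene.

Same in both reactions: the left-hand side holds the sulfine, a chain of C5, S8 and O9 with a formal plus charge on S8 and a formal minus charge on O9, next to an alkene whose double bond joins C3 and C6, with a methyl group on C3. The right-hand side of each is one neutral ring of five atoms, running C3, O9, S8, C5, C6 and closing back on C3. Two bonds form, C5-C6 and O9-C3, and neither has a counterpart on the left. C5-S8 drops to a single bond, C6-C3 drops to a single bond, and the two formal charges are gone. The one changed group sits on C6. In the hydroxymethyl member it is a hydroxymethyl group, a methylene carbon carrying a hydroxyl, and in the 3-pyridyl member it is a six-membered ring with one nitrogen, bound through a ring carbon with one carbon between it and the ring nitrogen. On the left-hand side C6 is an alkene carbon, on the right-hand side a ring carbon bonded to C5 and C3, and on both sides the group stands directly on this atom, one of those whose bonds change.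

Structures are not part of the comparison: reactants and products are those optimised at B3LYP-D3(BJ)/def2-SVP for both levels; lower means further towards the negative; at 1.0 kcal/mol or less apart, two reaction energies are too close to call; gas phase and electronic energy are common to the four reaction energies; both reaction energies are defined alike: the difference between the separate, relaxed molecules of the two sides, with the left-hand side subtracted. At B3LYP/def2-SVP the reaction energy of the hydroxymethyl member is -40.7 kcal/mol and that of the 3-pyridyl member -38.6 kcal/mol, so that the hydroxymethyl member lies 2.1 kcal/mol lower. At B3LYP-D3(BJ)/def2-SVP, -47.6 kcal/mol is computed as the reaction energy of the hydroxymethyl member, -46.8 kcal/mol as that of the 3-pyridyl member: too close to call, the difference being 0.8 kcal/mol. The 3-pyridyl member's reaction energy less the hydroxymethyl member's equals the energy of an exchange on paper, in which the 3-pyridyl member's reaction runs forwards and the hydroxymethyl member's backwards. Between B3LYP/def2-SVP and B3LYP-D3(BJ)/def2-SVP the shifts in reaction energy are -6.9 kcal/mol for the hydroxymethyl member, -8.2 kcal/mol for the 3-pyridyl member; the difference reads +2.1 kcal/mol at B3LYP/def2-SVP and +0.8 kcal/mol at B3LYP-D3(BJ)/def2-SVP and so changes by 1.3 kcal/mol. The count for this class covers 495 pairs built from 378 reactions: the median sizes are 9.3 kcal/mol for the shift of a reaction energy and 0.5 kcal/mol for the change of a difference; in eight pairs out of ten the change stays at 1.2 kcal/mol or less; for the 386 pairs that can be ranked at B3LYP/def2-SVP, the ranking at B3LYP-D3(BJ)/def2-SVP is the same in 357, reversed in none and too close to call in 29; the pairs counted for the class include this pair. Looking ahead to the next pair of this class, take the difference at B3LYP-D3(BJ)/def2-SVP to be its value at B3LYP/def2-SVP: within 1.2 kcal/mol of that value eight times out of ten; in 357 of the 386 ranked pairs the lower member stays the same; single reaction energies are shifted at least twice as much, 9.3 kcal/mol against 0.5 kcal/mol in the median; agreement between the two settings is counted; the accuracy of either level is a separate matter. The rule, applied to this pair, misses by 1.3 kcal/mol, outside the 1.2 kcal/mol allowed; at B3LYP/def2-SVP the lower reaction energy belongs to the hydroxymethyl member; at B3LYP-D3(BJ)/def2-SVP the call is too close.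

How often such an estimate holds was counted on some computed cases of the class; for further cases it may hold less often.

Oxidised sulfur needs a larger basis than def2-SVP. On the same geometries the more reliable ωB97M-V/def2-TZVP gives reaction energies of -39.5 kcal/mol for the hydroxymethyl member and -38.6 kcal/mol for the 3-pyridyl member.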